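The drawing puts a vinyl group on one reacting carbon and an ethylsulfonyl group on the other: `C=C[C:7]#[N+:2][O-:1].CCS(=O)(=O)[C:9]#[N:6]>>C=C[c:7]1[n:2][o:1][c:9](S(=O)(=O)CC)[n:6]1`. As drawn, from left to right, this step is a 1,3-dipolar cycloaddition of a nitrile oxide to a nitrile. The nitrile oxide, `C=C[C:7]#[N+:2][O-:1]`, is a chain of C7, N2 and O1, with a triple bond between C7 and N2, a formal plus charge on N2 and a formal minus charge on O1. C7 carries the vinyl group, so a carbon-carbon double bond stands one atom away from this reacting carbon. The nitrile, `CCS(=O)(=O)[C:9]#[N:6]`, has a triple bond between C9 and N6. C9 carries the sulfur of the ethylsulfonyl group, and that sulfur holds two oxygens and an ethyl chain. The product, `C=C[c:7]1[n:2][o:1][c:9](S(=O)(=O)CC)[n:6]1`, is a single neutral molecule with a five-membered ring, running C7, N2, O1, C9, N6 and back to C7. Two bonds are new on this side: C7-N6 joins the nitrile oxide carbon to the nitrile nitrogen, and O1-C9 joins the nitrile oxide oxygen to the nitrile carbon. No bond is gone as drawn: C7-N2 and N6-C9 are triple bonds on the left and ring bonds on the right. A reaction energy is the difference between the separate, relaxed molecules of the two sides; the geometries come from B3LYP-D3(BJ)/def2-SVP and stay the same at both levels; electronic energies in the gas phase are used throughout. This step's reaction energy is -58.9 kcal/mol at M06-2X/def2-TZVP and -62.7 kcal/mol at ωB97M-V/def2-TZVP: the reaction energy shifts by -3.8 kcal/mol. Over 66 counted steps of this class, the shift has a median of -3.9 kcal/mol, eight of ten from -4.5 kcal/mol to -2.7 kcal/mol; this step is among those counted and lies inside that span. As to a further step of the class, the reaction energy at ωB97M-V/def2-TZVP is estimated as the one at M06-2X/def2-TZVP less 3.9 kcal/mol, give or take 1.2 kcal/mol (how far the span above reaches from its median); the margin is on the shift between the two levels alone, not on how accurate either level is. For this step the rule yields -58.9 kcal/mol less 3.9 kcal/mol, that is -62.8 kcal/mol, against -62.7 kcal/mol at ωB97M-V/def2-TZVP, a gap of 0.1 kcal/mol, inside the margin.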